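`FC(F)(F)c1cccc([C@H:9]2[CH:6]=[CH:7][O:2]2)c1`

Which bonds among O2, C6, C7 and C9 have to be made and broken in `FC(F)(F)c1cccc([C@H:9]2[CH:6]=[CH:7][O:2]2)c1>>FC(F)(F)c1cccc(/[CH:9]=[CH:6]/[CH:7]=[O:2])c1`, and how high is the barrier of this step?

The step drawn here, read from left to right, is a four-electron ring opening of a 2H-oxete.

The reactant holds a four-membered ring. Going round that ring from the oxygen, its members are O2, C7, C6 and C9. O2 is the ring oxygen and bears nothing beyond its two ring bonds. C7 and C6 are joined by the one double bond of the ring, and each of these two carbons bears one hydrogen. C9 is the saturated ring carbon: it bears one hydrogen and a phenyl ring, and it is drawn as a stereocentre. The phenyl ring carries a trifluoromethyl group at the position meta to C9. Neither the phenyl ring nor the trifluoromethyl group holds a bond that changes in this step.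

Four bonds change, and all four already exist in the reactant, with no new pair of atoms joined. O2-C9 breaks, and this opens the ring. O2-C7 rises to a double bond. C6-C9 rises to a double bond. C7-C6 drops to a single bond. The product is an isomer of the reactant: an open chain with a new aldehyde group, in which O2 is the carbonyl oxygen on C7, and a new carbon-carbon double bond between C6 and C9, drawn trans, with the phenyl ring on C9 and the aldehyde carbon on C6.

B3LYP-D3(BJ)/def2-SVP, gas phase, for energies, geometries and harmonic frequencies alike; in this class one molecule passes through the saddle point, and both barriers count from the reactant at its lowest located minimum. The energy that vibrations keep at absolute zero, the zero-point energy, differs between starting point and saddle point: that difference is added. This reaction's barrier: 17.5 kcal/mol in electronic energy, 16.2 kcal/mol with zero-point energy; the correction is -1.3 kcal/mol. 212 reactions counted for the class: a median correction of -1.8 kcal/mol, four in five between -2.0 kcal/mol and -1.3 kcal/mol. Among these reactions a correction of -1.8 kcal/mol brought the electronic barrier to the one with zero-point energy, within a margin of 0.5 kcal/mol, in at least four cases in five. What the median correction gives here, 15.7 kcal/mol, misses the computed 16.2 kcal/mol by 0.5 kcal/mol: inside the margin.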